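In `[CH2:2]=[O+:5][O-:3].CN(C)C(=O)[CH:6]=[CH2:1]>>CN(C)C(=O)[C@@H:6]1[CH2:2][O:5][O:3][CH2:1]1`, the bonds to be made are C2-C6 and O3-C1, and no atom pair bonded on the left is parted on the right. As drawn, from left to right, this step is a 1,3-dipolar cycloaddition of a carbonyl oxide to an alkene. The carbonyl oxide `[CH2:2]=[O+:5][O-:3]` is a chain of three heavy atoms: the methylene carbon C2 is double-bonded to O5, which carries a formal positive charge, and O5 is singly bonded to the terminal O3, which carries a formal negative charge. The alkene `[CH2:1]=[CH:6]C(=O)N(C)C` has its double bond between C6 and C1; C1 is a methylene end, and C6 bears the dimethylamide group through that group's carbonyl carbon. The new C2-C6 bond joins the methylene carbon of the carbonyl oxide to the substituted alkene carbon. The new O3-C1 bond joins the terminal oxygen to the methylene end of the alkene. C2-O5 drops to a single bond, and C6-C1 drops to a single bond. The product `CN(C)C(=O)[CH:6]1[CH2:2][O:5][O:3][CH2:1]1` is one neutral molecule with neither formal charge left. Its five-membered ring runs through C6, C2, O5, O3 and C1 and holds an oxygen-oxygen single bond. The dimethylamide group stands outside the ring on C6, which is not a stereocentre despite the drawn mark, as only the atom labels tell its two ring arms apart. Each reaction energy is the difference between the separate, relaxed molecules of the two sides: what the product side has, less what the reactant side has; in this class two molecules become one; geometries, harmonic frequencies and energies are all computed at B3LYP-D3(BJ)/def2-SVP in the gas phase; each species counts as an ideal gas at 1 atm, 298.15 K. The electronic reaction energy of this step, -66.8 kcal/mol, becomes -48.2 kcal/mol in free energy: the correction amounts to +18.6 kcal/mol. The entropy term alone comes to +14.6 kcal/mol: the product is one molecule where two moved and turned freely, and that motion is now vibration; the rest of the correction, +4.0 kcal/mol, is zero-point energy and thermal enthalpy. Over all 22,021 computed steps in which two molecules become one, whatever their class, none larger than 28 non-hydrogen atoms, the median correction is +18.1 kcal/mol, four in five from +16.1 kcal/mol to +19.7 kcal/mol; for a step whose class is not counted, that gives: electronic reaction energy plus 18.1 kcal/mol, margin 2.0 kcal/mol. That margin comes from the classes counted, most of them cycloadditions, and does not hold for every class: many steps that join two molecules add only about 15 kcal/mol. The 241 steps counted for this class have their median correction at +17.9 kcal/mol, and four in five of the corrections lie between +17.2 kcal/mol and +18.6 kcal/mol; this step lies at the upper end of that range. The finer rule puts the reaction energy in free energy of a further step of the class at its electronic reaction energy plus 17.9 kcal/mol, margin 0.7 kcal/mol, that range's farthest reach from its median; it is the correction's spread that the margin measures: how accurate the reaction energy is at this level is another matter. The coarser rule, worked on this step, gives -48.7 kcal/mol where the calculation has -48.2 kcal/mol: 0.5 kcal/mol apart, inside the coarser rule's margin of 2.0 kcal/mol. By the class's rule the estimate is -66.8 kcal/mol plus 17.9 kcal/mol, or -48.9 kcal/mol: a gap of 0.7 kcal/mol to the computed -48.2 kcal/mol, inside that rule's margin of 0.7 kcal/mol; of the two the rule by the count of molecules lands nearer.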